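The question is how high the barrier of the step `C[C:6](N)([CH:4]=O)[C:2](C)(N)[CH3:5]>>C/[C:6](N)=[C:2](\C)N.O=[CH:4][CH3:5]` lies at each of three levels of theory, and how far the numbers differ from level to level for this one saddle point.

C6 carries a methyl group, an amino group, the formyl carbon C4 and its neighbour C2. C2 carries an amino group, a methyl group and a second methyl group, C5. On the product side C5 stands on C4, in the two-carbon aldehyde, and the other fragment is an alkene with a methyl group and an amino group on each of its carbons, C6 and C2. Read from the labels, C5-C4 forms, C6-C4 breaks, C2-C5 breaks, and C6-C2 rises to a double bond. The methyl group C5 thus passes from C2 to C4 in the same step in which the molecule splits into two fragments.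

At the saddle point the reacting atoms C5, C4, C6 and C2 form a ring of four atoms. This saddle point and the minima on both sides were optimised at B3LYP-D3(BJ)/def2-SVP, and the other two levels are single points on those structures. How high is the barrier at the level of the geometries, what is the reaction energy there, and what do the other two levels give for the same structures?

The level is B3LYP-D3(BJ)/def2-SVP in the gas phase and the energies are given in electronic energy, unless something else is named; a barrier is counted from the minimum at the reactant end of the path. The calculation finds a barrier of 55.5 kcal/mol in electronic energy above the minimum at the reactant end of the path at B3LYP-D3(BJ)/def2-SVP in the gas phase. Alongside it stands a reaction energy of 8.0 kcal/mol in electronic energy between the minima at the two ends of the path at B3LYP-D3(BJ)/def2-SVP in the gas phase.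

Next comes a single point that shares its basis set with the level of the geometries. This single point yields a barrier of 55.9 kcal/mol in electronic energy above the minimum at the reactant end of the path at B3LYP/def2-SVP//B3LYP-D3(BJ)/def2-SVP in the gas phase. The step here carries a reaction energy of 5.3 kcal/mol in electronic energy between the minima at the two ends of the path at B3LYP/def2-SVP//B3LYP-D3(BJ)/def2-SVP in the gas phase. Going from B3LYP-D3(BJ)/def2-SVP to B3LYP/def2-SVP//B3LYP-D3(BJ)/def2-SVP, in electronic energy in the gas phase, moves the barrier, counted from the minimum at the reactant end of the path, by 0.4 kcal/mol, which counts as about the same.

The last single point has another functional and another basis set than the level of the geometries. What does this single point give? The computed answer is a barrier of 62.5 kcal/mol in electronic energy above the minimum at the reactant end of the path at M06-2X/def2-TZVP//B3LYP-D3(BJ)/def2-SVP in the gas phase. The step then carries a reaction energy of 10.6 kcal/mol in electronic energy between the minima at the two ends of the path at M06-2X/def2-TZVP//B3LYP-D3(BJ)/def2-SVP in the gas phase. Going from B3LYP-D3(BJ)/def2-SVP to M06-2X/def2-TZVP//B3LYP-D3(BJ)/def2-SVP, in electronic energy in the gas phase, raises the barrier, counted from the minimum at the reactant end of the path, by 7.0 kcal/mol.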